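In `NC(=O)[C:8]([O:6][C:3](=O)O)=[CH2:4]>>NC(=O)[C:8](=[O:6])[CH2:4][C:3](=O)O`, C4-C3 forms and C3-O6 breaks. What changes in this step is this: a carbon-carbon bond forms, a carbon-oxygen bond breaks, a carbon-oxygen single bond becomes a double bond and a carbon-carbon double bond becomes a single bond; the class of this step holds steps that start from one molecule, taken from a public data set and computed anew, that share one pattern of such changes with it. In the steps of one class the same bonds change and the same ones share an atom; the members have at most 10 non-hydrogen atoms. The reactant is one neutral molecule, an alkene with a methylene end. C4 is that end: it bears two hydrogens and a double bond to C8. C8 has three neighbours: C4, O6 and the carbonyl carbon of a primary amide group. O6 is a bridging oxygen, singly bonded to C8 on one side and to C3 on the other. C3 is a carbonyl carbon that also bears a hydroxyl group, with O6 as its third neighbour, which makes this end of the molecule a carbonic acid unit tied to the alkene through O6. The four reacting atoms are linked in a chain running C3, O6, C8, C4, with C3 and C4 as its two ends. C8-O6 rises to a double bond and C4-C8 drops to a single bond. At the saddle point the reacting atoms C3, C4, C8 and O6 form a ring of four atoms. New in the product `NC(=O)[C:8](=[O:6])[CH2:4][C:3](=O)O`: C8 is a ketone carbon with O6 as its carbonyl oxygen, C4 is a methylene carbon bonded to both C8 and C3, and C3 heads a carboxylic acid group. Both barriers count from the minimum at the reactant end of the path, at B3LYP-D3(BJ)/def2-SVP, with geometries and harmonic frequencies of that level, as an ideal gas at 298.15 K and 1 atm; in this class one molecule passes through the saddle point. To the electronic barrier are added the changes in zero-point energy and thermal enthalpy and the entropy term, which is minus the temperature times the change in entropy. This step has an electronic barrier of 55.7 kcal/mol; in free energy it stands at 56.0 kcal/mol: a correction of +0.3 kcal/mol. 79 of this class's steps give a median correction of -1.8 kcal/mol; their middle four fifths span -3.5 kcal/mol to -0.3 kcal/mol; the step told here lies over that range. To estimate a further step of this class, take 1.8 kcal/mol off its electronic barrier and expect to be within 1.7 kcal/mol, as for at least four in five counted steps. Tried on this step: 55.7 kcal/mol with 1.8 kcal/mol taken off comes to 53.9 kcal/mol; the calculation gives 56.0 kcal/mol: 2.1 kcal/mol off, outside the margin.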